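On seeing `C#[C:3][C:4](O)(C=C)[C-:7]=[NH2+:2]`, the forecaster thought of charge separation: C7 is drawn with a negative formal charge and its neighbour N2 with a positive one. The forecaster reasoned that such a species should lie high in energy in a medium that offers it no support. The drawn structures show what has to happen. C3, the inner carbon of the ethynyl group, is bonded to C4, the carbon that also bears the hydroxyl group and the vinyl group. In the product `C#[C:3]/[C:7]([NH2:2])=[C:4](\O)C=C` the same C3 is bonded to C7. The bond C4-C3 breaks and the bond C7-C3 forms, while C4-C7 rises to a double bond and C7-N2 drops to a single bond. The formal charges are gone in the product, and the nitrogen is drawn as a neutral amino group. The reacting atoms C3, C4 and C7 form a ring of three atoms at the transition state.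

The forecaster argued that the shift would discharge the reactant completely and would lead to a conjugated product of much greater stability. It reasoned that the linear ethynyl group should take up a bridging position between the two carbons with ease. The hydroxyl and vinyl groups were thought to support the emerging double bond. The forecaster concluded that the transition state should come early and should look like the reactant. The breaking bond was expected to be only a little stretched, and the forming bond was expected to be still long. The forecaster expected the climb to be small as well.

The geometry comes before the energies. In the optimised reactant the migrating carbon is attached through C4-C3 at 1.47 Å at the reactant end of the path. The saddle point has C4-C3 at 1.62 Å at the transition state. For the breaking bond, the forecast of 1.72 Å for C4-C3 was 0.10 Å too long, which counts as a hit. The other side of the three-membered ring is C7-C3 at 1.66 Å, and the same contact ends as C7-C3 at 1.43 Å at the product end of the path. The blind forecast of 2.05 Å for C7-C3 at the transition state was 0.39 Å too long.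

How far have the two bonds come at that point? Here bond orders are Wiberg bond orders in the IAO basis and charges are IAO charges, at B3LYP-D3(BJ)/def2-SVP. The computed structure of the saddle point shows C7-C3 with a bond order of 0.64 at the transition state and C4-C3 with a bond order of 0.67. In terms of progress, C7-C3 has made 56% of its change in bond order, and C4-C3 has made 33% of its change in bond order. In the calculation on average the two forming and breaking bonds stand at 45% of their change in bond order. On the position of the saddle point along the path, the blind forecast that the transition state would be early does not hold: the transition state is central.

The height of the climb remains. From here on, energies are given in electronic energy at M06-2X/def2-TZVP//B3LYP-D3(BJ)/def2-SVP in the gas phase, unless something else is named, and a barrier is counted from the minimum at the reactant end of the path. The whole step comes out with a reaction energy of -40.8 kcal/mol in electronic energy between the minima at the two ends of the path at M06-2X/def2-TZVP//B3LYP-D3(BJ)/def2-SVP in the gas phase. The migration of C3 across the ring has a barrier of 29.3 kcal/mol in electronic energy above the minimum at the reactant end of the path at M06-2X/def2-TZVP//B3LYP-D3(BJ)/def2-SVP in the gas phase. As to this height, the blind forecast of 12.0 kcal/mol for the barrier in electronic energy above the minimum at the reactant end of the path at M06-2X/def2-TZVP//B3LYP-D3(BJ)/def2-SVP in the gas phase was 17.3 kcal/mol too low.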